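`FC(F)(F)[C@H:7]1[CH2:8][C@H:10]2[CH:2]=[CH:5][C@@H:4]1[CH:3]=[CH:1]2>>FC(F)(F)[CH:7]=[CH2:8].[cH:10]1[cH:2][cH:5][cH:4][cH:3][cH:1]1`

`C[C@@H:7]1[CH2:8][C@@H:10]2[CH:2]=[CH:5][C@H:4]1[CH:3]=[CH:1]2>>C[CH:7]=[CH2:8].[cH:10]1[cH:2][cH:5][cH:4][cH:3][cH:1]1`

The two reactions shown share their class: either one, taken from left to right as drawn, is a retro-Diels-Alder loss of an alkene from a bicyclooctadiene to an arene.

Same in both members: the left-hand side is one molecule built on a bicyclic core of eight carbons, and benzene stands on the right-hand side. In that core, C4 and C10 are the bridgeheads. Three bridges join them: C2-C5 and C3-C1, each drawn as a double bond, and the saturated C7-C8. The right-hand side is two molecules: benzene, made of C10, C2, C5, C4, C3 and C1, and an alkene, made of C7 and C8.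

Two bonds break: C10-C8 and C4-C7, the single bonds that tie the C7-C8 bridge to the bridgeheads. C7-C8 rises to a double bond. In the six-membered ring, C10-C2, C10-C1, C5-C4 and C4-C3 are drawn single on the left-hand side and gain double-bond character. C2-C5 and C3-C1 become ring bonds of benzene.

The one group changed stands on C7: a trifluoromethyl group in the trifluoromethyl member, a methyl group in the methyl member. On the left-hand side it sits directly on an atom whose bonds change. On the right-hand side it is on the same atom, now a carbon of the alkene double bond, with C8 as the methylene end.

At neither level is a structure relaxed again: reactants and products stand as optimised at B3LYP-D3(BJ)/def2-SVP; reaction energies are ranked with their signs, the more negative being the lower, and not ranked at 1.0 kcal/mol or less apart; what is compared throughout is the electronic reaction energy in the gas phase; for both members the reaction energy is taken between the separate, relaxed molecules of the two sides, right-hand side less left-hand side.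

At B3LYP/def2-SVP, -10.3 kcal/mol is computed as the reaction energy of the trifluoromethyl member, -14.8 kcal/mol as that of the methyl member; the methyl member's reaction energy is the lower of the two, by 4.5 kcal/mol.

Taken at B3LYP-D3(BJ)/def2-SVP, the reaction energy is -1.7 kcal/mol in the trifluoromethyl member's case and -6.5 kcal/mol in the methyl member's, so that the methyl member lies 4.8 kcal/mol lower.

Run the methyl member's reaction forwards and the trifluoromethyl member's backwards, on paper: the energy of that exchange is the methyl member's reaction energy less the trifluoromethyl member's.

From B3LYP/def2-SVP to B3LYP-D3(BJ)/def2-SVP, +8.6 kcal/mol is the shift of the trifluoromethyl member's reaction energy and +8.3 kcal/mol that of the methyl member's; the difference between the two changes by 0.3 kcal/mol, from -4.5 kcal/mol to -4.8 kcal/mol.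

Within the class (130 counted pairs from 110 reactions), this change of level shifts a reaction energy by 8.3 kcal/mol and the difference within a pair by 0.2 kcal/mol, median sizes; in eight pairs out of ten the difference changes by at most 1.0 kcal/mol; ranking is possible at B3LYP/def2-SVP for 65 pairs: at B3LYP-D3(BJ)/def2-SVP the ranking comes out the same in 61, opposite in none, too close to call in 4; this pair is one of the pairs counted for the class.

Given a further pair from this class, no correction is applied: the difference at B3LYP/def2-SVP is taken over at B3LYP-D3(BJ)/def2-SVP, and eight times out of ten that misses by 1.0 kcal/mol or less; of the 65 ranked pairs the ranking survives in 61; one reaction energy alone shifts by 8.3 kcal/mol in the median, at least double the 0.2 kcal/mol of a difference; agreement between the two settings is counted; the accuracy of either level is a separate matter.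

This pair: a change of 0.3 kcal/mol in the difference, within the 1.0 kcal/mol that covers eight pairs in ten; the methyl member stays the lower member, at B3LYP/def2-SVP and at B3LYP-D3(BJ)/def2-SVP.

How often such an estimate holds was counted on some computed cases of the class; for further cases it may hold less often.

The reaction energies are better taken from ωB97M-V/def2-TZVP, which on the same geometries gives +2.1 kcal/mol for the trifluoromethyl member and -1.9 kcal/mol for the methyl member. Whether the step for the trifluoromethyl member is uphill or downhill therefore depends on the level.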